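`Fc1ccccc1[C@H:7]1[CH:6]=[CH:9][CH2:2][N:4]=[N:5]1>>Fc1ccccc1/[CH:7]=[CH:6]/[CH:9]=[CH2:2].[N:4]#[N:5]`

`c1cc([C@H:7]2[CH:6]=[CH:9][CH2:2][N:4]=[N:5]2)co1>>c1cc(/[CH:7]=[CH:6]/[CH:9]=[CH2:2])co1.[N:5]#[N:4]`

Each of the two reactions drawn here, read from left to right, is a retro-Diels-Alder loss of dinitrogen from a 3,6-dihydropyridazine to a diene.

Same core in the 2-fluorophenyl member and the 3-furyl member: a six-membered ring of four carbons and two nitrogens. Walking round it, the atoms are C7, C6, C9, C2, N4 and N5, and N5 closes back onto C7. As drawn, C6-C9 and N4-N5 are the ring's double bonds, C2 is a methylene carbon, and C7 carries one hydrogen and the group. In both members C7-N5 and C2-N4 break, which opens the ring and releases the two nitrogens as one molecule. C7-C6 rises to a double bond, C9-C2 rises to a double bond, and C6-C9 drops to a single bond. N4-N5 ends as the triple bond of dinitrogen.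

The one change is the group on C7. The 2-fluorophenyl member has a benzene ring there, with fluorine on the ring carbon next to the point of attachment. The 3-furyl member has a five-membered furan ring, attached through a carbon that is not bonded to the ring oxygen. Either group sits directly on C7, one of the two carbons whose bond to nitrogen breaks.

The products are dinitrogen and an open-chain diene: C7, C6, C9 and C2 in a row, C2 as the methylene end, the group on C7, and the C7-C6 double bond drawn trans.

Two barriers that lie 1.0 kcal/mol or less apart count as too close to call; either member's barrier starts from the reactant at its lowest located minimum; each structure is the one optimised at B3LYP-D3(BJ)/def2-SVP, whatever the level of its energy; the barriers are told in electronic energy, in the gas phase.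

The barriers at B3LYP/def2-SVP are 5.8 kcal/mol for the 2-fluorophenyl member and 4.5 kcal/mol for the 3-furyl member; the 3-furyl member's is the lower by 1.3 kcal/mol.

At B3LYP-D3(BJ)/def2-SVP, the 2-fluorophenyl member has a barrier of 6.0 kcal/mol and the 3-furyl member one of 5.8 kcal/mol: the two lie 0.2 kcal/mol apart, too close to call.

Between B3LYP/def2-SVP and B3LYP-D3(BJ)/def2-SVP the two barriers move by +0.2 kcal/mol (the 2-fluorophenyl member) and +1.3 kcal/mol (the 3-furyl member): the gap (the 3-furyl member's barrier less the 2-fluorophenyl member's) goes from -1.3 kcal/mol to -0.2 kcal/mol and so moves by 1.1 kcal/mol.

For the 315 pairs counted in this class, which 253 reactions make up, the sizes of the moves have these medians: 0.4 kcal/mol for a barrier, 0.3 kcal/mol for a gap; for eight of ten gaps the move is 0.8 kcal/mol or less; counted over the 159 pairs whose gap is called at B3LYP/def2-SVP: the same order at B3LYP-D3(BJ)/def2-SVP in 128, the other order in 1, too close to call in 30; this pair is one of those counted.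

With a further pair of the class in view, carry the gap over from B3LYP/def2-SVP to B3LYP-D3(BJ)/def2-SVP unchanged and allow 0.8 kcal/mol, which covers eight cases of ten; the barriers themselves move somewhat further: 0.4 kcal/mol in the median against 0.3 kcal/mol, less than twice as far; what is counted is how the change of level carries through a pair, not the error of either level.

The gap of this pair moves by 1.1 kcal/mol, which lies beyond the 0.8 kcal/mol of eight in ten; and the order that is called at B3LYP/def2-SVP cannot be called at B3LYP-D3(BJ)/def2-SVP.

How often such an estimate holds was counted on some computed cases of the class; for further cases it may hold less often.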